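Exam question: how high is the barrier of the reaction below, and on which choices does that number depend?

The reaction as drawn is `[CH2:3]=[N+:7]=[N-:2].COC[CH:1]=[S:6]>>COC[C@@H:1]1[N:2]=[N:7][CH2:3][S:6]1`. In the diazo partner, C3 carries two hydrogens and is bonded to the central N7, which bears the positive charge, while the terminal N2 bears the negative charge. In the other partner, C1 carries one hydrogen and a methoxymethyl group and is double-bonded to S6. As drawn, from left to right, this step is a 1,3-dipolar cycloaddition of a diazo compound to a thiocarbonyl group. C3-S6 forms and N2-C1 forms, closing a five-membered ring of C1, N2, N7, C3 and S6. C3-N7 drops to a single bond, and S6-C1 drops to a single bond.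

How high does the saddle point lie, and how does that figure move with the kind of energy and the zero of the count? The level is ωB97M-V/def2-TZVP//B3LYP-D3(BJ)/def2-SVP in the gas phase and the energies are given in electronic energy, unless something else is named; a barrier is counted from the separated molecules. On this convention, the step has a 2.2 kcal/mol barrier in electronic energy above the separated molecules at ωB97M-V/def2-TZVP//B3LYP-D3(BJ)/def2-SVP in the gas phase. The first correction brings a 4.4 kcal/mol barrier in electronic energy with zero-point energy above the separated molecules at ωB97M-V/def2-TZVP//B3LYP-D3(BJ)/def2-SVP in the gas phase. Enthalpy comes next, with a 3.5 kcal/mol barrier in enthalpy above the separated molecules at ωB97M-V/def2-TZVP//B3LYP-D3(BJ)/def2-SVP in the gas phase. The harmonic treatment of free energy yields a 15.8 kcal/mol barrier in free energy (harmonic, 1 atm) above the separated molecules at ωB97M-V/def2-TZVP//B3LYP-D3(BJ)/def2-SVP in the gas phase.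

The treatment of low modes after Grimme gives each vibration an entropy between that of a harmonic oscillator and that of a free rotor, closer to the rotor the softer the vibration, while zero-point energy and enthalpy stay harmonic. With this treatment, the step has a 16.1 kcal/mol barrier in free energy (low modes after Grimme, 1 atm) above the separated molecules at ωB97M-V/def2-TZVP//B3LYP-D3(BJ)/def2-SVP in the gas phase.

The standard state is the remaining setting. The harmonic treatment now yields a 14.0 kcal/mol barrier in free energy (harmonic, 1 M) above the separated molecules at ωB97M-V/def2-TZVP//B3LYP-D3(BJ)/def2-SVP in the gas phase. The Grimme treatment yields a 14.2 kcal/mol barrier in free energy (low modes after Grimme, 1 M) above the separated molecules at ωB97M-V/def2-TZVP//B3LYP-D3(BJ)/def2-SVP in the gas phase.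

From which minimum is the barrier counted? The two partners also form a complex, and the calculation places a 5.7 kcal/mol barrier in electronic energy above the complex of the two partners at ωB97M-V/def2-TZVP//B3LYP-D3(BJ)/def2-SVP in the gas phase. The free-energy counterpart is an 8.5 kcal/mol barrier in free energy (low modes after Grimme, 1 atm) above the complex of the two partners at ωB97M-V/def2-TZVP//B3LYP-D3(BJ)/def2-SVP in the gas phase. Counted from the complex of the two partners the barrier in electronic energy at B3LYP-D3(BJ)/def2-SVP in the gas phase is 5.4 kcal/mol higher than counted from the separated molecules. Keep basis-set superposition in mind: with a double-zeta basis, partners that sit close use each other's basis functions, so the complex and the saddle point both come out a few kcal/mol too low relative to the separated molecules.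

The step ends with a reaction energy in electronic energy between the minima at the two ends of the path at ωB97M-V/def2-TZVP//B3LYP-D3(BJ)/def2-SVP in the gas phase that comes to -34.2 kcal/mol. The geometry level has a reaction energy in electronic energy between the minima at the two ends of the path at B3LYP-D3(BJ)/def2-SVP in the gas phase that comes to -27.5 kcal/mol.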